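`C=C/[CH:7]=[CH:6]\[CH:1]=[CH:5]/[CH2:8]c1ccc(F)cc1>>C=C[CH2:7]/[CH:6]=[CH:1]\[CH:5]=[CH:8]\c1ccc(F)cc1`

`C=C/[CH:7]=[CH:6]\[CH:1]=[CH:5]/[CH2:8]NC(C)=O>>C=C[CH2:7]/[CH:6]=[CH:1]\[CH:5]=[CH:8]\NC(C)=O`

The two reactions shown share their class: either one, taken from left to right as drawn, is a [1,5]-sigmatropic hydrogen shift.

Both reactions share one open chain of seven carbon atoms and one set of named atoms: H8, C1 and C5 to C8. On the left-hand side of each, a terminal vinyl group is bonded to C7, double bonds join C7 to C6 and C1 to C5, and C8 is a methylene carbon that holds H8 and the varied group. On the right-hand side, C7 is the methylene carbon, holding the former H8 and bonded to the vinyl group and C6, and C8 bears one hydrogen and the varied group. Between the two sides, H8-C7 forms and H8-C8 breaks. C8-C5 and C1-C6 each rise to a double bond, while C5-C1 and C6-C7 each drop to a single bond. The one group that is changed stands on C8: a 4-fluorophenyl group, attached through a ring carbon, in the 4-fluorophenyl member, and an acetamido group, attached through nitrogen, in the acetamido member. On each side of both reactions, that group sits directly on C8, an atom whose bonds change.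

Gas phase and electronic energy are common to the four reaction energies; one definition serves both members: right-hand side less left-hand side, taken between the reactant and the product, each at its lowest located minimum; the same structures, those optimised at B3LYP-D3(BJ)/def2-SVP, are used at both levels; lower means further towards the negative; at 1.0 kcal/mol or less apart, two reaction energies are too close to call.

The reaction energies at B3LYP/def2-SVP are 0.0 kcal/mol (the 4-fluorophenyl member) and -0.2 kcal/mol (the acetamido member); with a difference of 0.2 kcal/mol no lower member is named.

At B3LYP-D3(BJ)/def2-SVP the 4-fluorophenyl member shows a reaction energy of 0.8 kcal/mol, the acetamido member one of -0.8 kcal/mol, so that the acetamido member lies 1.6 kcal/mol lower.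

The acetamido member's reaction energy less the 4-fluorophenyl member's equals the energy of an exchange on paper, in which the acetamido member's reaction runs forwards and the 4-fluorophenyl member's backwards.

As the level changes, the 4-fluorophenyl member's reaction energy shifts by +0.8 kcal/mol, the acetamido member's by -0.6 kcal/mol; the difference was -0.2 kcal/mol and becomes -1.6 kcal/mol: a change of 1.4 kcal/mol.

Within the class (146 counted pairs from 105 reactions), the median shift of a reaction energy is 0.6 kcal/mol in size, the median change of a difference 0.4 kcal/mol; eight in ten differences change by 0.8 kcal/mol or less; a lower member is named at B3LYP/def2-SVP in 77 pairs; at B3LYP-D3(BJ)/def2-SVP that member stays lower in 68, gives way in none, and the call is too close in 9; the pairs counted for the class include this pair.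

If a further pair from the class is to be judged, estimate the difference at B3LYP-D3(BJ)/def2-SVP by the one at B3LYP/def2-SVP; eight times out of ten the two lie within 0.8 kcal/mol; in 68 of the 77 ranked pairs the lower member stays the same; a difference changes by 0.4 kcal/mol in the median, a reaction energy on its own shifts by 0.6 kcal/mol: more, though not twice as much; agreement between the two settings is counted; the accuracy of either level is a separate matter.

This pair's own difference changes by 1.4 kcal/mol between the two settings, outside the rule's 0.8 kcal/mol; the call is too close at B3LYP/def2-SVP; at B3LYP-D3(BJ)/def2-SVP the lower reaction energy belongs to the acetamido member.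

How often such an estimate holds was counted on some computed cases of the class; for further cases it may hold less often.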